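`COC(=O)[C:9](C(C)=O)=[N+:5]=[N-:6].C[C:2]#[C:8]c1ccoc1`

The forecaster thought at once of the ester and acetyl groups on C9 in this step: `COC(=O)[C:9](C(C)=O)=[N+:5]=[N-:6].C[C:2]#[C:8]c1ccoc1>>COC(=O)[C@@:9]1(C(C)=O)[N:5]=[N:6][C:8](c2ccoc2)=[C:2]1C`.

The step drawn here, read from left to right, is a 1,3-dipolar cycloaddition of a diazo compound to an alkyne.

What is drawn? Of the two molecules, partner A is `COC(=O)[C:9](=[N+:5]=[N-:6])C(C)=O`, which bears N5, N6 and C9, and partner B is `C[C:2]#[C:8]c1ccoc1`, which bears C2 and C8. Partner A carries the ester group and the acetyl group on C9, which is bonded to N5, and N6 is the terminal nitrogen. Partner B carries a methyl group on C2 and a furan ring on C8. Two bonds form, C9-C2 and N6-C8. The product holds a ring of five atoms. In that ring, C9 is bonded to N5 and C2 and still bears both of its groups.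

Which end of each molecule should find which? The forecaster reasoned that the two groups on C9 would make that carbon electrophilic, which is probably mistaken, as the electrophilic end of such a diazo compound is usually the terminal nitrogen. It expected the filled orbital of the alkyne to meet the empty orbital of the dipole. The forecaster judged that the furyl group would stabilise positive charge at C8, and that C2 would be the nucleophilic end. The forecaster pictured C9-C2 clearly shorter than N6-C8 at the transition state, with positive character at C8 spreading into the furan ring.

What should the climb cost? The forecaster argued that a diazo compound with two acceptor groups would be a sluggish dipole. It expected a further cost from the methyl group on the attacked carbon. It thought the furyl group would help against that cost. The ketone and ester on C9 should also rotate partly out of conjugation as C9 pyramidalises. The forecaster concluded with one figure for the barrier in electronic energy above the separated molecules.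

What kind of transition state should this be? The forecaster reasoned that the forming bonds would still be long. It assumed that considerable charge reorganisation would already have occurred. The forecaster concluded that the transition state would be central.

Now the saddle point itself. The optimised structure has a single imaginary frequency of 422i cm-1. The path runs in one stage. In that mode, C9-C2 makes up 53% of the stretching of the two forming bonds in the imaginary mode, and N6-C8 makes up 47% of the stretching of the two forming bonds in the imaginary mode.

What are the distances there? The calculation has C9-C2 at 2.31 Å at the transition state. The forecast of 2.15 Å for C9-C2 came out 0.16 Å too short. The nitrogen end of the ring comes with N6-C8 at 2.14 Å. The forecast of 2.55 Å for N6-C8 came out 0.41 Å too long. The finished ring has C9-C2 at 1.50 Å at the product end of the path and N6-C8 at 1.43 Å.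

The next question needs a measure of bonding. The bond orders are of Wiberg's kind, in the IAO basis and the charges are IAO charges, at B3LYP-D3(BJ)/def2-SVP. The two new bonds stand at a C9-C2 bond order of 0.27 at the transition state and an N6-C8 bond order of 0.33. The diazo unit and the alkyne carry a C9-N5 bond order of 1.19, a C2-C8 bond order of 2.35 and an N5-N6 bond order of 2.28. C9-C2 has covered 27% of the way to its product bond order, and N6-C8 has covered 30% of the way to its product bond order. On average the two forming bonds stand at 29% of their change in bond order. N6-C8 and C9-C2 are about equally far along at the transition state. The look of the saddle point comes next: the blind forecast that the transition state would be central does not hold: the transition state is early.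

What does the climb consist of? What follows is electronic energy at ωB97M-V/def2-TZVP on geometries from B3LYP-D3(BJ)/def2-SVP in the gas phase, with each barrier counted from the separated molecules, wherever nothing else is named. For the two molecules, the electronic distortion energy of partner A at B3LYP-D3(BJ)/def2-SVP in the gas phase, 28.5 kcal/mol, is larger than that of partner B, 15.0 kcal/mol. The 28.5 kcal/mol of electronic energy to distort partner A, the 15.0 kcal/mol of electronic energy to distort partner B and the electronic interaction energy of -23.0 kcal/mol between them add up to the barrier of 20.5 kcal/mol in electronic energy above the separated molecules at B3LYP-D3(BJ)/def2-SVP in the gas phase.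

Where does the path end? The product lies at a reaction energy of -40.9 kcal/mol at ωB97M-V/def2-TZVP//B3LYP-D3(BJ)/def2-SVP in the gas phase, in electronic energy, between the separate, relaxed molecules of the two sides.

Does the medium matter here? For one polar continuum, the barrier, counted from the separated molecules, moves by 0.7 kcal/mol on the way from the gas phase into the SMD (solvation model based on density) continuum model of acetonitrile, at B3LYP-D3(BJ)/def2-SVP, in electronic energy: the two values count as about the same. For a second continuum, the barrier, counted from the separated molecules, moves by 1.0 kcal/mol on the way from the gas phase into the SMD (solvation model based on density) continuum model of toluene, at B3LYP-D3(BJ)/def2-SVP, in electronic energy: the two values count as about the same.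

How high is the barrier, then? Level after level on the same structures (the saddle point and the minima on both sides, from B3LYP-D3(BJ)/def2-SVP), the barrier in electronic energy above the separated molecules in the gas phase reads 20.5 kcal/mol at B3LYP-D3(BJ)/def2-SVP, 25.1 kcal/mol at B3LYP-D3(BJ)/def2-TZVP, 20.5 kcal/mol at PBE0-D3(BJ)/def2-SVP, 25.5 kcal/mol at ωB97X-D/def2-SVP and 27.3 kcal/mol at ωB97M-V/def2-TZVP. The blind forecast of 21.0 kcal/mol for the barrier in electronic energy above the separated molecules at ωB97M-V/def2-TZVP//B3LYP-D3(BJ)/def2-SVP in the gas phase came out 6.3 kcal/mol too low.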